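The propyl member is `CCC[C:5]1=[C:2](C#N)[C:6](=[O:9])[C:4](=[O:7])[O:10]1>>CCC[C:5]([C:2](C#N)=[C:6]=[O:9])=[O:10].[C-:4]#[O+:7]`, and the (trimethylsilyl)methyl member is `C[Si](C)(C)C[C:5]1=[C:2](C#N)[C:6](=[O:9])[C:4](=[O:7])[O:10]1>>C[Si](C)(C)C[C:5]([C:2](C#N)=[C:6]=[O:9])=[O:10].[C-:4]#[O+:7]`. The pair shown is made of two reactions of a single class: each time, from left to right as drawn, a loss of carbon monoxide from a furan-2,3-dione to an alpha-oxoketene. The single change between the two structures is the group on C5: a propyl group in the propyl member, a (trimethylsilyl)methyl group in the (trimethylsilyl)methyl member. On the left-hand side of each reaction stands one molecule, a five-membered ring of O10, C4, C6, C2 and C5, with C4 doubly bonded to O7, C6 doubly bonded to O9, a cyano group on C2 and a double bond between C2 and C5. On the right-hand side stand two molecules: carbon monoxide, made up of C4 and O7, and an open chain in which C5 carries O10 and C2 carries the cyano group and C6, with O9 on C6. In both members two bonds break, O10-C4 and C4-C6, and the ring is gone. No new bond joins two atoms that were unbonded on the left-hand side. O10-C5 rises to a double bond, C6-C2 rises to a double bond, C4-O7 rises to a triple bond, and C2-C5 drops to a single bond. On both sides the changed group sits directly on C5, an atom whose bonds to O10 and C2 both change. In the (trimethylsilyl)methyl member the silicon is bonded to the methylene carbon on C5. Reactants and products keep their gas-phase structures, and the solvent model is applied to these in a single-point calculation; a reaction energy is, for both members, the difference between the separate, relaxed molecules of the two sides, left-hand side subtracted from right-hand side; lower means more negative or less positive, and a lower member is named only where the two differ by more than 1.0 kcal/mol; the reaction energies compared are electronic ones, from the single level B3LYP-D3(BJ)/def2-SVP. The reaction energies in the gas phase are 23.2 kcal/mol (the propyl member) and 24.8 kcal/mol (the (trimethylsilyl)methyl member); the propyl member's reaction energy is the lower of the two, by 1.6 kcal/mol. The propyl member's reaction energy in a conductor-like polarizable continuum model of toluene amounts to 24.6 kcal/mol, the (trimethylsilyl)methyl member's to 26.6 kcal/mol; the propyl member's reaction energy is the lower of the two, by 2.0 kcal/mol. Run the (trimethylsilyl)methyl member's reaction forwards and the propyl member's backwards, on paper: the energy of that exchange is the (trimethylsilyl)methyl member's reaction energy less the propyl member's. The step from the gas phase to the conductor-like model of toluene changes the reaction energy of the propyl member by +1.4 kcal/mol and that of the (trimethylsilyl)methyl member by +1.8 kcal/mol; the difference between the two changes by 0.4 kcal/mol, from +1.6 kcal/mol to +2.0 kcal/mol. From 281 reactions of this class 387 pairs were formed and counted: the median shift of a reaction energy is 1.0 kcal/mol in size, the median change of a difference 0.2 kcal/mol; eight in ten differences change by 0.5 kcal/mol or less; 227 pairs can be ranked in the gas phase, and in the conductor-like model of toluene the ranking is unchanged in 221, reversed in none and lost, as too close, in 6; this pair is one of the pairs counted for the class. For a pair of the class that was not counted, carry the difference in the gas phase over unchanged; eight times out of ten the difference in the conductor-like model of toluene lies within 0.5 kcal/mol of that; the lower member stays the lower in 221 of 227 pairs that can be ranked; one reaction energy alone shifts by 1.0 kcal/mol in the median, at least double the 0.2 kcal/mol of a difference; the 0.5 kcal/mol reflects how the differences scatter, not how accurate the continuum model is. The rule, applied to this pair, misses by 0.4 kcal/mol, within the 0.5 kcal/mol allowed; and the propyl member keeps the lower reaction energy from the gas phase to the conductor-like model of toluene.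

How often such an estimate holds was counted on some computed cases of the class; for further cases it may hold less often.

The gas-phase reaction energies are better taken from ωB97M-V/def2-TZVP, which on the same geometries gives +15.4 kcal/mol for the propyl member and +16.6 kcal/mol for the (trimethylsilyl)methyl member.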